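The bonds to be made and changed are marked by the labels in `C[c:8]1[cH:7][n:9][n:4](O)[c:5]1N>>C[C:8]1=[CH:7][N:9]2[C:5]1(N)[N:4]2O`: the new one is C5-N9, and the others all belong to one ring. In this step, as in every member of its class, a carbon-nitrogen bond forms, an aromatic carbon-carbon bond becomes a double bond, an aromatic carbon-carbon bond becomes a single bond, two aromatic carbon-nitrogen bonds become single bonds and an aromatic nitrogen-nitrogen bond becomes a single bond; the members are steps that start from one molecule, all from two public data sets and recomputed here. Of a structure only the changing bonds, and which of them have an atom in common, decide on membership; 10 non-hydrogen atoms is the largest member's size. The starting molecule is a five-membered ring of three carbons and two nitrogens, running C5, C8, C7, N9, N4 and back to C5. N4 carries a hydroxy group, C5 an amino group, C8 a methyl group and C7 a hydrogen; N9 carries nothing beyond its two ring neighbours. C5 and N9 stand across the ring from each other, with N4 between them on one side and C8 and C7 on the other. C5-N9 forms across the ring. C5-C8 drops to a single bond, C8-C7 rises to a double bond, C7-N9 drops to a single bond and N4-N9 drops to a single bond. The product has two rings sharing the new bond: a three-membered ring of C5, N9 and N4, and a four-membered ring of C5, C8, C7 and N9. C5 now bears four bonds to non-hydrogen atoms: N9, N4, C8 and the amino nitrogen. N9 is bonded to C5, N4 and C7, and N4 bears the hydroxy group between C5 and N9. Both barriers count from the minimum at the reactant end of the path, at B3LYP-D3(BJ)/def2-SVP in the gas phase, with geometries and harmonic frequencies of that level; in this class one molecule passes through the saddle point. To the electronic barrier is added the change in zero-point energy, the energy that a molecule's vibrations keep even at absolute zero. This step's barrier: 82.8 kcal/mol in electronic energy, 80.4 kcal/mol with zero-point energy; the correction is -2.4 kcal/mol. Among 54 steps of this class the correction runs from -3.4 kcal/mol to -2.2 kcal/mol in four cases of five, with -2.9 kcal/mol as its median; the step told here lies inside that range. A margin of 0.7 kcal/mol around the electronic barrier less 2.9 kcal/mol took in at least four in five of these steps: keep it for a further step. Here: 79.9 kcal/mol with the median correction, 80.4 kcal/mol by the calculation: 0.5 kcal/mol apart, inside the margin.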